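`C[C@H:4]1[O:6][C:9](=O)[CH2:1][CH:3]=[C:5]1C1CC1`

What sits on or next to the atoms that react here? A methyl group on C4 and a cyclopropyl group on C5, as you can read off the reaction as drawn: `C[C@H:4]1[O:6][C:9](=O)[CH2:1][CH:3]=[C:5]1C1CC1>>C/[CH:4]=[C:5](\C1CC1)[CH:3]=[CH2:1].O=[C:9]=[O:6]`. As drawn, from left to right, this step is a retro-hetero-Diels-Alder loss of carbon dioxide from a 3,6-dihydro-2-pyranone to a diene.

Start with the reactant, `C[C@H:4]1[O:6][C:9](=O)[CH2:1][CH:3]=[C:5]1C1CC1`. You have a six-membered ring, and you can walk around it by its labels. C4 carries the methyl group and one hydrogen, and it is a stereocentre as drawn. C4 is bonded to the ring oxygen O6. O6 is bonded to the carbonyl carbon C9, so the ring contains an ester group. C9 is bonded to C1, a methylene carbon. C1 is bonded to C3, which carries one hydrogen and is double-bonded to C5. C5 carries the cyclopropyl group and is bonded to C4.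

What has to break? Two bonds, C1-C9 and C4-O6. Both are ring bonds, so the ring opens and two molecules leave. And which bonds change their order? C1-C3 rises to a double bond, C5-C4 rises to a double bond, and O6-C9 rises to a double bond, while C3-C5 drops to a single bond.

What do you end up with? One product is the diene `[CH2:1]=[CH:3]/[C:5](=[CH:4]/C)C1CC1`, in which C1 is a methylene end and C4 bears the methyl group and one hydrogen on a double bond, so the stereocentre is gone. The other is carbon dioxide, `O=[C:9]=[O:6]`, built from C9 and its two oxygens.

Gas phase, electronic energies, barriers from the reactant at its lowest located minimum; the geometries come from B3LYP-D3(BJ)/def2-SVP. +5.4 kcal/mol: by so much this step's barrier moves from B3LYP-D3(BJ)/def2-SVP, 37.5 kcal/mol, to ωB97M-V/def2-TZVP, 42.9 kcal/mol. Among the 476 steps of its class computed alike the median move is +5.8 kcal/mol; between +4.9 kcal/mol and +7.3 kcal/mol lie eight of ten: this step lies inside that span. The barrier at B3LYP-D3(BJ)/def2-SVP with the class's median added came within 1.5 kcal/mol of the barrier at ωB97M-V/def2-TZVP in eight of ten or more of these steps: allow for as much on a next step of the class. This step's own sum, 43.3 kcal/mol, misses its barrier at ωB97M-V/def2-TZVP by 0.4 kcal/mol: within the allowance.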